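The reaction as drawn is `C[Si](C)(C)[C@@H:3]([CH2:9][CH:8]=[CH2:2])[CH:5]=[CH2:1]>>C[Si](C)(C)/[CH:3]=[CH:5]/[CH2:1][CH2:2][CH:8]=[CH2:9]`. Start at C3, the carbon with the trimethylsilyl group. It also carries one hydrogen, and its two remaining bonds go to carbon: one to C5, the inner carbon of a vinyl group whose methylene end is C1, and one to C9, the methylene of an allyl group. C9 is bonded to C8, which bears one hydrogen, and C8 is double-bonded to C2, the other methylene end. Read along the carbons and you have an unbroken chain of six: C1, C5, C3, C9, C8, C2, with a double bond at each end and the silicon on the third carbon.

Now the product side. The silicon is still on C3, but C3 is now an alkene carbon at the end of the chain, joined to C5 across a double bond drawn trans. From there the chain runs through C5, C1, C2 and C8 to C9, the methylene end of a terminal alkene.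

Set the two sides next to each other. C2-C1 is the new bond, joining the two alkene ends, and C9-C3 breaks, so C3 and its silicon part from the allyl carbon. The double bonds shift in the same step: C5-C1 drops to a single bond and C3-C5 rises to a double bond, while on the other arm C2-C8 drops to a single bond and C8-C9 rises to a double bond. Every hydrogen stays on its carbon. The stereocentre at C3 in the starting material is gone in the product, where C3 is an alkene carbon. This is a Cope rearrangement with a trimethylsilyl group on the chain. At the saddle point the reacting atoms form a ring of six atoms, and the ring is a boat.

Energies are electronic, at B3LYP-D3(BJ)/def2-SVP; the barrier is counted from the minimum at the reactant end of the path; each number in a solvent rests on single points at the gas-phase geometries and is set against the gas phase; 0.5 kcal/mol or less counts as about the same. In the calculation the rearrangement has a barrier of 37.5 kcal/mol in the gas phase. For acetonitrile, the conductor-like model leaves the barrier unchanged to the tenth of a kcal/mol; SMD lowers it by 0.1 kcal/mol: both count as about the same as in the gas phase. For toluene, the conductor-like model leaves the barrier unchanged to the tenth of a kcal/mol; SMD leaves it unchanged to the tenth of a kcal/mol: both count as about the same as in the gas phase. In the conductor-like model the barrier comes out about the same in acetonitrile and in toluene: 0.0 kcal/mol apart. The bonds that change all lie between carbons, and the silicon-carbon bond on C3 stays as drawn. Charges are IAO charges. The labelled atoms are the carbons C1, C2, C3, C5, C8 and C9 of the chain as drawn: at them C2-C1 forms, C9-C3 breaks, C8-C9 and C3-C5 rise to double bonds, and C2-C8 and C5-C1 drop to single bonds. At the transition state the labelled atoms bear about as much charge, signs aside, as at the reactant end of the path. Take 100 steps computed alike whose labelled atoms bear about as much charge, signs aside, at the transition state: acetonitrile in the conductor-like model lowers the barrier in 48 of them, leaves it about the same in 35 and raises it in 17; this step is among the 35 with about the same barrier; in SMD acetonitrile leaves this step's barrier about the same. For steps of this kind the more reliable ωB97M-V/def2-TZVP puts the gas-phase barrier about 7 kcal/mol higher than B3LYP-D3(BJ)/def2-SVP does, which would make it about 44 kcal/mol for this step.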